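The forecaster in this case had the drawn structures in front of it, the list of bonds that change, and the question put to it; it had no number from the calculation, neither an energy nor a distance. The step as drawn reads `c1ccc([C:9]#[N+:4][CH2-:7])cc1.c1coc([C:6]#[CH:8])c1>>c1ccc([C:9]2=[N:4][CH2:7][CH:8]=[C:6]2c2ccco2)cc1`. The step drawn here, read from left to right, is a 1,3-dipolar cycloaddition of a nitrile ylide to an alkyne. Partner A is `[CH2-:7][N+:4]#[C:9]c1ccccc1`, which bears N4, C7 and C9, and partner B is `[CH:8]#[C:6]c1ccco1`, which bears C6 and C8.

Some things can be read directly off the drawing. In partner A, N4 stands between C9 and C7 and carries the formal positive charge, C7 is a methylene end with the formal negative charge, and C9 bears the phenyl ring. In partner B, C6 bears the furan ring and C8 is the terminal carbon of the alkyne. Two bonds form, C9-C6 and C7-C8. The product is a five-membered ring with one nitrogen, and the triple bond of the alkyne appears there as a double bond, as does the C9-N4 triple bond.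

The forecaster pictured partner A as a strongly nucleophilic dipole with a high-lying filled orbital concentrated on C7, a placement that is probably mistaken, since in such a nitrile ylide that orbital is usually largest on the nitrile carbon, here C9. It reasoned that C8 should be the most electrophilic site of the alkyne because attack there would place the developing negative character on C6, where the furan ring could delocalize it. The forecaster expected C7-C8 to be clearly the shorter forming bond at the transition state and C9-C6 to be still rather long. The forecaster judged that the nucleophilicity of the dipole and the activation of the alkyne should fix the height of the barrier. The forecaster expected an early transition state. It reasoned that closing the ring should release a great deal of energy and that neither partner should need to change shape by much.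

How high is the pass between the two partners and the ring? Barriers are counted from the separated molecules; unless something else is named they are given in electronic energy, in the gas phase, at ωB97M-V/def2-TZVP//B3LYP-D3(BJ)/def2-SVP. The energy at the top can be divided into what each partner pays to change shape and what the two distorted partners then give back to each other. The 9.7 kcal/mol of electronic energy to distort partner A, the 6.1 kcal/mol of electronic energy to distort partner B and the electronic interaction energy of -13.0 kcal/mol between them add up to the barrier of 2.8 kcal/mol in electronic energy above the separated molecules at B3LYP-D3(BJ)/def2-SVP in the gas phase. The electronic distortion energy of partner B at B3LYP-D3(BJ)/def2-SVP in the gas phase, 6.1 kcal/mol, is smaller than that of partner A, 9.7 kcal/mol. The frontier orbitals of the separated molecules belong to the same question. Partner A has the HOMO of partner A at -5.4 eV at B3LYP-D3(BJ)/def2-SVP and the LUMO of partner A at -1.6 eV at B3LYP-D3(BJ)/def2-SVP. Partner B has the HOMO of partner B at -6.2 eV at B3LYP-D3(BJ)/def2-SVP and the LUMO of partner B at -0.9 eV at B3LYP-D3(BJ)/def2-SVP. The gap from the HOMO of partner A to the LUMO of partner B at B3LYP-D3(BJ)/def2-SVP, 4.6 eV, and the gap from the HOMO of partner B to the LUMO of partner A at B3LYP-D3(BJ)/def2-SVP, 4.6 eV, are about the same. With the energies of the larger basis, the calculation arrives at a barrier of 5.5 kcal/mol in electronic energy above the separated molecules at ωB97M-V/def2-TZVP//B3LYP-D3(BJ)/def2-SVP in the gas phase. The blind forecast of 9.5 kcal/mol for the barrier in electronic energy above the separated molecules at ωB97M-V/def2-TZVP//B3LYP-D3(BJ)/def2-SVP in the gas phase was 4.0 kcal/mol too high.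

How much energy separates the two sides of the drawn equation? The answer here is a reaction energy of -96.8 kcal/mol in electronic energy between the separate, relaxed molecules of the two sides at ωB97M-V/def2-TZVP//B3LYP-D3(BJ)/def2-SVP in the gas phase.

Next comes the shape of the path and of its highest point. The path runs in one stage. The optimised structure has C9-C6 measuring 2.51 Å at the transition state. The forecast of 2.72 Å for C9-C6 was 0.21 Å too long. For the other forming bond the same structure has C7-C8 measuring 2.45 Å. The forecast of 2.22 Å for C7-C8 was 0.23 Å too short. For comparison, the ring in the product has C9-C6 measuring 1.50 Å at the product end of the path and C7-C8 measuring 1.50 Å.

Distances leave open how much bonding exists at that point, and a second measure is needed. Bond orders are Wiberg bond orders in the IAO basis and charges are IAO charges, at B3LYP-D3(BJ)/def2-SVP. The forming bonds carry a bond order of 0.17 for C9-C6 at the transition state and a bond order of 0.22 for C7-C8. Within the partners, the same structure has a bond order of 2.58 for C6-C8 and a bond order of 1.45 for C7-N4. Charge passes between the molecules as well: partner A has given up 0.14 e of charge at the transition state, and partner B has taken up 0.14 e of charge at the transition state. Atom by atom, the path starts with a charge of -0.08 e on C9 at the reactant end of the path and comes to a charge of 0.05 e on C9 at the transition state.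

How far have the new bonds come? C9-C6 has made 16% of its change in bond order, and C7-C8 has made 21% of its change in bond order. The two forming bonds have made 19% of their change in bond order on average. The blind forecast that the transition state would be early holds: the saddle point is early.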